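In the reactant `CCO[CH2:2][C:4](=O)[CH:5]=[N+:1]=[N-:3]`, a diazo group sits on C5 and a carbonyl group sits on the neighbouring C4, while the ethoxy oxygen sits on the methylene carbon C2, on the other side of C4. Within the diazo group, N1 bears the formal positive charge and N3 the formal negative charge. The step as drawn is `CCO[CH2:2][C:4](=O)[CH:5]=[N+:1]=[N-:3]>>CCO[CH2:2][CH:5]=[C:4]=O.[N:1]#[N:3]`. The step drawn here, read from left to right, is a Wolff rearrangement. This single diazo ketone stands on the left, and two molecules stand on the right: the ketene `CCO[CH2:2][CH:5]=[C:4]=O` and dinitrogen `[N:1]#[N:3]`. One bond forms and two break. C2-C5 is the new bond, joining the methylene carbon to the carbon that carried the diazo group. C2-C4 breaks, which detaches the ethoxymethyl group from the carbonyl carbon. C5-N1 breaks as well, and N1 and N3 leave as dinitrogen. C4-C5, drawn single in the reactant, rises to a double bond in the ketene. N1-N3, drawn double in the diazo group, is a triple bond in dinitrogen. Everything here is at B3LYP-D3(BJ)/def2-SVP in the gas phase, the geometries and harmonic frequencies too; the class is one in which one molecule becomes two; for both reaction energies the reactant side's energy is taken off the product side's: a difference between the separate, relaxed molecules of the two sides. A correction of -2.8 kcal/mol leads from this step's reaction energy of -22.2 kcal/mol in electronic energy to -25.0 kcal/mol with zero-point energy. Every vibration keeps some energy even at absolute zero, its zero-point energy; where one molecule splits, some of its vibrations turn into translation and rotation of the two parts, which takes from the product side's zero-point energy. Taking every class together, over 8,144 computed steps in which one molecule becomes two, none larger than 24 non-hydrogen atoms, the correction has a median of -3.8 kcal/mol, and four in five lie between -5.0 kcal/mol and -2.4 kcal/mol; for any such step of a class not counted here: take 3.8 kcal/mol off its electronic reaction energy; margin 1.4 kcal/mol. In this class by itself 110 steps are counted: a median correction of -2.9 kcal/mol, with four in five from -3.0 kcal/mol to -2.7 kcal/mol; this step lies inside that range. The finer rule puts the reaction energy with zero-point energy of a further step of the class at its electronic reaction energy less 2.9 kcal/mol, margin 0.2 kcal/mol (how far that range reaches from its median); neither margin says how accurate a reaction energy is at this level: each measures the spread of the correction. On this step the coarser rule gives -26.0 kcal/mol against -25.0 kcal/mol computed: 1.0 kcal/mol apart, inside the coarser rule's margin of 1.4 kcal/mol. The class's rule, worked likewise: -22.2 kcal/mol less 2.9 kcal/mol gives -25.1 kcal/mol, 0.1 kcal/mol from the computed -25.0 kcal/mol, inside the class's margin of 0.2 kcal/mol; on this step the class's rule is the closer of the two. On the same geometries the more reliable ωB97M-V/def2-TZVP gives this step an electronic reaction energy of -34.0 kcal/mol.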